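Which bonds change in `CC[N:6](/[CH:4]=[N:5]/C(F)(F)F)[C:8](C)=O>>CC/[N:6]=[CH:4]/[N:5](C(F)(F)F)[C:8](C)=O`, and how high is the barrier of this step? C8-N5 has to form and C8-N6 has to break. As drawn, from left to right, this step is a 1,3-shift of an acyl group between the two nitrogens of an amidine. The reactant and the product are neutral isomers, and neither structure carries a formal charge. In the reactant, N6 bears three groups: an ethyl group, C4, and the acetyl group, whose carbonyl carbon is C8. C4 bears one hydrogen and is joined to N5 by a double bond. N5 bears a trifluoromethyl group as its one substituent besides C4. In the reactant, C8 and N5 are linked through N6 and C4 alone. In the same step, N6-C4 rises to a double bond and C4-N5 drops to a single bond. New in the product is an N5 bonded to C4, C8 and the trifluoromethyl carbon by three single bonds, and an N6 that bears the ethyl group besides its double bond to C4. In the steps of this class one molecule passes through the saddle point; either barrier is a height above the reactant at its lowest located minimum; energies, harmonic frequencies and geometries are from B3LYP-D3(BJ)/def2-SVP, gas phase. No vibration is ever at rest; what all of them keep at absolute zero is the zero-point energy, and its change enters the barrier. This step's correction, -2.2 kcal/mol, is the barrier with zero-point energy, 39.7 kcal/mol, less the electronic barrier, 41.9 kcal/mol. Four in five of 86 counted steps of the class show a correction from -2.1 kcal/mol to -1.4 kcal/mol, median -1.8 kcal/mol; this step's correction lies under that range. The class's lesson for a further step: electronic barrier less 1.8 kcal/mol for the barrier with zero-point energy; a margin of 0.4 kcal/mol covered at least four in five counted steps. The rule's answer for this step is 40.1 kcal/mol, the calculated barrier 39.7 kcal/mol; they part by 0.4 kcal/mol: inside the margin; the margin is the greater distance from the median to an end of the range, so a step past the end nearer the median may still fall inside it.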